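`C[N:9]=[N+:3]=[N-:5].Brc1ccc([C:2]#[CH:4])cc1`

Look at what sits on the reacting atoms before you think about anything else. On the azide, N9 carries the methyl group, N3 stands in the middle and N5 is the bare end. On the alkyne, C2 carries the bromophenyl ring and C4 carries a hydrogen. Here is the step as drawn: `C[N:9]=[N+:3]=[N-:5].Brc1ccc([C:2]#[CH:4])cc1>>C[n:9]1[n:3][n:5][c:2](-c2ccc(Br)cc2)[cH:4]1`.

The step drawn here, read from left to right, is a 1,3-dipolar cycloaddition of an azide to an alkyne.

Which bonds must form? The bonds N9-C4 and N5-C2 form, so a triazole ring closes, with the bromophenyl ring on C2 and the hydrogen on C4.

Suppose you had the structures alone. What then? The forecaster reasoned that the azide must bend at the transition state. It reasoned that the alkyne must distort from linearity as well. It judged the frontier orbital match between a simple alkyl azide and an aryl acetylene to be only moderate. It thought the aryl ring would help somewhat. The methyl group and the remote bromine should change little. For the overall energy, the forecaster reasoned that two pi bonds would be traded for two sigma bonds. It expected the loss of the alkyne triple bond to be a driving force.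

Now to the calculation. The setting, unless another is named: electronic energy, ωB97M-V/def2-TZVP//B3LYP-D3(BJ)/def2-SVP, the gas phase, with a barrier measured from the separated molecules. How high is the saddle point? The calculation gives a barrier that comes to 20.2 kcal/mol above the separated molecules, in electronic energy at ωB97M-V/def2-TZVP//B3LYP-D3(BJ)/def2-SVP in the gas phase. The blind forecast of 24.0 kcal/mol for the barrier in electronic energy above the separated molecules at ωB97M-V/def2-TZVP//B3LYP-D3(BJ)/def2-SVP in the gas phase came out 3.8 kcal/mol too high.

Now add the vibrations, one term at a time. With the zero-point term you get a barrier that comes to 20.9 kcal/mol above the separated molecules, in electronic energy with zero-point energy at ωB97M-V/def2-TZVP//B3LYP-D3(BJ)/def2-SVP in the gas phase. Step on to enthalpy, and the saddle point stands at a barrier that comes to 20.5 kcal/mol above the separated molecules, in enthalpy at ωB97M-V/def2-TZVP//B3LYP-D3(BJ)/def2-SVP in the gas phase. The harmonic treatment gives a barrier that comes to 32.1 kcal/mol above the separated molecules, in free energy (harmonic, 1 atm) at ωB97M-V/def2-TZVP//B3LYP-D3(BJ)/def2-SVP in the gas phase. Treat the low modes after Grimme and you reach a barrier that comes to 33.2 kcal/mol above the separated molecules, in free energy (low modes after Grimme, 1 atm) at ωB97M-V/def2-TZVP//B3LYP-D3(BJ)/def2-SVP in the gas phase.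

What about the standard state? It is the reference at which every species is taken to stand when its free energy is quoted, a fixed pressure for a gas or a fixed concentration for dissolved molecules. Put the harmonic free energy on the concentration scale and you have a barrier that comes to 30.2 kcal/mol above the separated molecules, in free energy (harmonic, 1 M) at ωB97M-V/def2-TZVP//B3LYP-D3(BJ)/def2-SVP in the gas phase. Keep the Grimme treatment on that scale, and the calculation arrives at a barrier that comes to 31.3 kcal/mol above the separated molecules, in free energy (low modes after Grimme, 1 M) at ωB97M-V/def2-TZVP//B3LYP-D3(BJ)/def2-SVP in the gas phase.

From where do you count? So far the zero has been the separated molecules. Now take the complex of the two partners as your zero. The saddle point then has a barrier that comes to 23.8 kcal/mol above the complex of the two partners, in electronic energy at ωB97M-V/def2-TZVP//B3LYP-D3(BJ)/def2-SVP in the gas phase. With the low modes after Grimme, the count from there comes to a barrier that comes to 25.8 kcal/mol above the complex of the two partners, in free energy (low modes after Grimme, 1 M) at ωB97M-V/def2-TZVP//B3LYP-D3(BJ)/def2-SVP in the gas phase.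

Where does the step lead?

The path ends with a reaction energy of -72.6 kcal/mol between the minima at the two ends of the path, in electronic energy at ωB97M-V/def2-TZVP//B3LYP-D3(BJ)/def2-SVP in the gas phase. The same path shows a reaction energy of -71.0 kcal/mol between the minima at the two ends of the path, in electronic energy at B3LYP-D3(BJ)/def2-SVP in the gas phase. The separate molecules show a reaction energy of -76.3 kcal/mol between the separate, relaxed molecules of the two sides, in electronic energy at ωB97M-V/def2-TZVP//B3LYP-D3(BJ)/def2-SVP in the gas phase. The blind forecast of -56.0 kcal/mol for the reaction energy in electronic energy between the separate, relaxed molecules of the two sides at ωB97M-V/def2-TZVP//B3LYP-D3(BJ)/def2-SVP in the gas phase came out 20.3 kcal/mol too high.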